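A: Start with the drawing: `OC[CH2:2]/[CH:10]=[CH:8]\[CH:9]=[CH:6]/[CH:4]=[CH2:3]>>OC\[CH:2]=[CH:10]/[CH:8]=[CH:9]\[CH:6]=[CH:4]/[CH3:3]`. On the left, C2 carries H2 and a hydroxymethyl group and is bonded to C10. From C10 a chain of alternating double and single bonds runs through C8, C9, C6 and C4 to C3.

B: What sits on C3?

A: Two hydrogens and nothing else: C3 is a methylene end, and the hydroxymethyl group stays on C2 throughout. On the right, C3 is a methyl end carrying the former H2, and C2 is doubly bonded to C10.

B: Then H2-C3 forms and H2-C2 breaks. C2-C10, C8-C9 and C6-C4 each rise to a double bond, while C10-C8, C9-C6 and C4-C3 each drop to a single bond.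

A: The step drawn here, read from left to right, is a [1,7]-sigmatropic hydrogen shift.

B: How high is the barrier, and what does that number change into when we change what we count?

A: Barriers are counted from the reactant at its lowest located minimum; unless something else is named they are given in electronic energy, in the gas phase, at ωB97M-V/def2-TZVP//B3LYP-D3(BJ)/def2-SVP. The calculation gives this step a barrier of 29.2 kcal/mol in electronic energy above the reactant at its lowest located minimum at ωB97M-V/def2-TZVP//B3LYP-D3(BJ)/def2-SVP in the gas phase.

B: What comes next beyond the electronic energy?

A: Zero-point energy, the vibrational energy that a molecule retains even in its lowest vibrational state. With that term included, the step has a barrier of 26.6 kcal/mol in electronic energy with zero-point energy above the reactant at its lowest located minimum at ωB97M-V/def2-TZVP//B3LYP-D3(BJ)/def2-SVP in the gas phase. Going from electronic energy to electronic energy with zero-point energy at B3LYP-D3(BJ)/def2-SVP in the gas phase lowers the barrier, counted from the reactant at its lowest located minimum, by 2.6 kcal/mol.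

B: And enthalpy?

A: The step carries a barrier of 25.6 kcal/mol in enthalpy above the reactant at its lowest located minimum at ωB97M-V/def2-TZVP//B3LYP-D3(BJ)/def2-SVP in the gas phase. Going from electronic energy to enthalpy at B3LYP-D3(BJ)/def2-SVP in the gas phase lowers the barrier, counted from the reactant at its lowest located minimum, by 3.6 kcal/mol.

B: Now free energy, with the harmonic treatment.

A: Here the step has a barrier of 28.8 kcal/mol in free energy (harmonic, 1 atm) above the reactant at its lowest located minimum at ωB97M-V/def2-TZVP//B3LYP-D3(BJ)/def2-SVP in the gas phase. Going from electronic energy to free energy (harmonic, 1 atm) at B3LYP-D3(BJ)/def2-SVP in the gas phase moves the barrier, counted from the reactant at its lowest located minimum, by 0.4 kcal/mol, which counts as about the same.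

B: What happens when the low modes are treated differently?

A: That treatment brings a barrier of 28.1 kcal/mol in free energy (low modes after Grimme, 1 atm) above the reactant at its lowest located minimum at ωB97M-V/def2-TZVP//B3LYP-D3(BJ)/def2-SVP in the gas phase. Going from electronic energy to free energy (low modes after Grimme, 1 atm) at B3LYP-D3(BJ)/def2-SVP in the gas phase lowers the barrier, counted from the reactant at its lowest located minimum, by 1.1 kcal/mol.

B: One item remains on this side, the standard state.

A: The harmonic route then gives a barrier of 28.8 kcal/mol in free energy (harmonic, 1 M) above the reactant at its lowest located minimum at ωB97M-V/def2-TZVP//B3LYP-D3(BJ)/def2-SVP in the gas phase. The low-mode route gives a barrier of 28.1 kcal/mol in free energy (low modes after Grimme, 1 M) above the reactant at its lowest located minimum at ωB97M-V/def2-TZVP//B3LYP-D3(BJ)/def2-SVP in the gas phase.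

B: Now keep the geometries and change the method. What do the methods give side by side?

A: Keeping the structures of the saddle point and of the minima on both sides as B3LYP-D3(BJ)/def2-SVP gave them, the barrier in electronic energy above the reactant at its lowest located minimum in the gas phase is 23.0 kcal/mol at B3LYP-D3(BJ)/def2-SVP, 27.3 kcal/mol at M06-2X/6-311+G(d,p), 22.9 kcal/mol at PBE0-D3(BJ)/def2-TZVP, 27.6 kcal/mol at ωB97X-D/def2-TZVP and 29.2 kcal/mol at ωB97M-V/def2-TZVP.

B: Take them one at a time against the method that made the geometries.

A: Going from B3LYP-D3(BJ)/def2-SVP to M06-2X/6-311+G(d,p)//B3LYP-D3(BJ)/def2-SVP, in electronic energy in the gas phase, raises the barrier, counted from the reactant at its lowest located minimum, by 4.3 kcal/mol. Going from B3LYP-D3(BJ)/def2-SVP to ωB97X-D/def2-TZVP//B3LYP-D3(BJ)/def2-SVP, in electronic energy in the gas phase, raises the barrier, counted from the reactant at its lowest located minimum, by 4.5 kcal/mol.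

B: And the remaining one?

A: Going from B3LYP-D3(BJ)/def2-SVP to PBE0-D3(BJ)/def2-TZVP//B3LYP-D3(BJ)/def2-SVP, in electronic energy in the gas phase, moves the barrier, counted from the reactant at its lowest located minimum, by 0.1 kcal/mol, which counts as about the same.

B: Where does the step lead once the former H2 sits on C3?

A: The step ends with a reaction energy in electronic energy between the minima at the two ends of the path at B3LYP-D3(BJ)/def2-SVP in the gas phase that comes to -4.4 kcal/mol. Beside it stands a reaction energy in electronic energy between the minima at the two ends of the path at ωB97M-V/def2-TZVP//B3LYP-D3(BJ)/def2-SVP in the gas phase that comes to -3.2 kcal/mol. A path's ends need not be the lowest conformers: between the lowest located minima of the two sides, ωB97M-V/def2-TZVP gives an electronic reaction energy of +2.0 kcal/mol, so the reaction as a whole is uphill.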